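`CN(C)C(=O)[CH:8]=[N+:6]=[N-:2].CCO[C:5]#[CH:9]`

The ring of five reacting atoms at the saddle point of this case runs through C8, N6, N2, C5 and C9, and the reaction as drawn shows where each of them stands at the outset: `CN(C)C(=O)[CH:8]=[N+:6]=[N-:2].CCO[C:5]#[CH:9]>>CCO[C:5]1=[CH:9][C@@H:8](C(=O)N(C)C)[N:6]=[N:2]1`. The step drawn here, read from left to right, is a 1,3-dipolar cycloaddition of a diazo compound to an alkyne.

C8, N6 and N2 form the chain of `CN(C)C(=O)[CH:8]=[N+:6]=[N-:2]`, and C8 also carries the dimethylamide group. C5 and C9 are the two carbons of the triple bond in `[CH:9]#[C:5]OCC`, and C5 also carries the ethoxy group. Two bonds form, C8-C9 and N2-C5, and these close the five-membered ring of `CCO[C:5]1=[CH:9][C@@H:8](C(=O)N(C)C)[N:6]=[N:2]1`. C8-N6 drops to a single bond, and C9-C5 is a double bond in the drawn product. The saddle point is s-trans: the oxygen of the carbonyl group on C8 lies on the side of its bond to C8 away from the double bond C8-N6.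

The saddle point and the minima on both sides were optimised at B3LYP-D3(BJ)/def2-SVP, and every other level discussed in this case is a single point on those geometries. Two questions are open. How high is the barrier of this step at each of those levels? And how far apart do the levels place it? What follows concerns this one saddle point and nothing beyond it. Unless something else is named, an energy here is an electronic energy at B3LYP-D3(BJ)/def2-SVP in the gas phase and a barrier is counted from the separated molecules.

The starting figure is a barrier that comes to 16.5 kcal/mol in electronic energy above the separated molecules at B3LYP-D3(BJ)/def2-SVP in the gas phase. The first of the single points brings a barrier that comes to 21.9 kcal/mol in electronic energy above the separated molecules at B3LYP/6-31G(d)//B3LYP-D3(BJ)/def2-SVP in the gas phase. The second of them brings a barrier that comes to 14.8 kcal/mol in electronic energy above the separated molecules at B3LYP-D3(BJ)/6-31G(d)//B3LYP-D3(BJ)/def2-SVP in the gas phase. On the same structures, the third single point arrives at a barrier that comes to 21.0 kcal/mol in electronic energy above the separated molecules at ωB97X-D/def2-SVP//B3LYP-D3(BJ)/def2-SVP in the gas phase. The fourth and final one has a barrier that comes to 24.4 kcal/mol in electronic energy above the separated molecules at ωB97X-D/def2-TZVP//B3LYP-D3(BJ)/def2-SVP in the gas phase.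

Now the reaction energies, taken in the same sequence. The starting figure here is a reaction energy of -57.7 kcal/mol in electronic energy between the separate, relaxed molecules of the two sides at B3LYP-D3(BJ)/def2-SVP in the gas phase. The single points then bring a reaction energy of -55.9 kcal/mol in electronic energy between the separate, relaxed molecules of the two sides at B3LYP/6-31G(d)//B3LYP-D3(BJ)/def2-SVP in the gas phase, followed by a reaction energy of -61.4 kcal/mol in electronic energy between the separate, relaxed molecules of the two sides at B3LYP-D3(BJ)/6-31G(d)//B3LYP-D3(BJ)/def2-SVP in the gas phase. The remaining two are a reaction energy of -63.0 kcal/mol in electronic energy between the separate, relaxed molecules of the two sides at ωB97X-D/def2-SVP//B3LYP-D3(BJ)/def2-SVP in the gas phase and a reaction energy of -57.0 kcal/mol in electronic energy between the separate, relaxed molecules of the two sides at ωB97X-D/def2-TZVP//B3LYP-D3(BJ)/def2-SVP in the gas phase.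

How large is each shift in the barrier against the level of the geometry? Taking the single points once more in sequence, in electronic energy in the gas phase, the change from B3LYP-D3(BJ)/def2-SVP to B3LYP/6-31G(d)//B3LYP-D3(BJ)/def2-SVP raises the barrier, counted from the separated molecules, by 5.4 kcal/mol. For the second one, in electronic energy in the gas phase, the change from B3LYP-D3(BJ)/def2-SVP to B3LYP-D3(BJ)/6-31G(d)//B3LYP-D3(BJ)/def2-SVP lowers the barrier, counted from the separated molecules, by 1.7 kcal/mol. For the third, in electronic energy in the gas phase, the change from B3LYP-D3(BJ)/def2-SVP to ωB97X-D/def2-SVP//B3LYP-D3(BJ)/def2-SVP raises the barrier, counted from the separated molecules, by 4.5 kcal/mol. For the fourth, in electronic energy in the gas phase, the change from B3LYP-D3(BJ)/def2-SVP to ωB97X-D/def2-TZVP//B3LYP-D3(BJ)/def2-SVP raises the barrier, counted from the separated molecules, by 7.9 kcal/mol.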